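Frontier orbitals open this case, and they belong to two molecules: partner A is `[CH2:1]=[CH:8][CH:5]=[CH2:3]`, which bears C1, C3, C5 and C8, and partner B is `O=C([C:7]1=[CH:9]CCC1)C(F)(F)F`, which bears C7 and C9. The calculation places the HOMO of partner A at -6.5 eV at B3LYP-D3(BJ)/def2-SVP and the LUMO of partner B at -2.3 eV at B3LYP-D3(BJ)/def2-SVP. The opposite pair consists of the HOMO of partner B at -7.4 eV at B3LYP-D3(BJ)/def2-SVP and the LUMO of partner A at -1.0 eV at B3LYP-D3(BJ)/def2-SVP. For the pairing of these orbitals, the gap from the HOMO of partner A to the LUMO of partner B at B3LYP-D3(BJ)/def2-SVP, 4.2 eV, is smaller than the gap from the HOMO of partner B to the LUMO of partner A at B3LYP-D3(BJ)/def2-SVP, 6.4 eV.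

The step as drawn is `[CH2:1]=[CH:8][CH:5]=[CH2:3].O=C(C(F)(F)F)[C:7]1=[CH:9]CCC1>>O=C(C(F)(F)F)[C@@:7]12CCC[C@@H:9]1[CH2:3][CH:5]=[CH:8][CH2:1]2`. As drawn, from left to right, this step is a Diels-Alder reaction. The ring that holds the reacting double bond sits under the diene's two inner atoms, and the group on that ring's reacting carbon points away from them.

Two bonds form, C1-C7 and C3-C9. The product holds a new six-membered ring fused to the five-membered ring of partner B. C7-C9 drops to a single bond, C1-C8 and C5-C3 drop to single bonds, and C8-C5 rises to a double bond. C7 carries the carbonyl group with its trifluoromethyl group, and C9 carries one hydrogen. How far has each new bond come at the transition state, and does one of them change sooner than the other? Which partner gives up electrons? What does it cost to bend each partner into shape, how high is the barrier, and where does the step end?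

For these questions, the bond orders are of Wiberg's kind, in the IAO basis and the charges are IAO charges, at B3LYP-D3(BJ)/def2-SVP. The optimised structure has 2.61 Å for C1-C7 and 2.02 Å for C3-C9 at the transition state. In the same structure, the bond order of C1-C7 at the transition state, 0.21, is smaller than that of C3-C9, 0.48. Measured against the whole path, C1-C7 has made 22% of its change in bond order at the transition state, and C3-C9 has made 47% of its change in bond order. As for the sequence, along the path C3-C9 changes before C1-C7. Among the bonds of the old framework, the calculation has a bond order of 1.35 for C7-C9 at the transition state and a bond order of 1.34 for C8-C5. In the calculation, this is an early transition state, and the path runs in one stage. On the question of electrons, partner A has given up 0.14 e of charge at the transition state, and partner B has taken up 0.14 e of charge at the transition state.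

The energies come next. Unless something else is named, barriers are counted from the separated molecules and given in electronic energy, in the gas phase, at M06-2X/def2-TZVP//B3LYP-D3(BJ)/def2-SVP. For the cost of shape, the electronic distortion energy of partner B at B3LYP-D3(BJ)/def2-SVP in the gas phase, 13.3 kcal/mol, is smaller than that of partner A, 17.8 kcal/mol. Between the bent molecules the calculation finds an electronic interaction energy of -21.1 kcal/mol between the two distorted partners at the transition state at B3LYP-D3(BJ)/def2-SVP in the gas phase. The height of the step comes out as a barrier of 17.1 kcal/mol in electronic energy above the separated molecules at M06-2X/def2-TZVP//B3LYP-D3(BJ)/def2-SVP in the gas phase. The step ends with a reaction energy that comes to -38.9 kcal/mol in electronic energy between the separate, relaxed molecules of the two sides at M06-2X/def2-TZVP//B3LYP-D3(BJ)/def2-SVP in the gas phase.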